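Let us start where the forecaster started, with nothing but the drawn structures. We have `CCNC=O` on the left of the board, and on the right `[CH-]=[NH+]C=O` and `C`. The labelled version is `O=C[NH:4][CH2:7][CH3:5]>>O=C[NH+:4]=[CH-:7].[CH4:5]`. C7 carries the nitrogen N4, the methyl carbon C5 and the hydrogen H7. To get methane out, C5-H7 forms, C7-H7 breaks and C5-C7 breaks, with both breaks at one carbon.

The forecaster pictured a triangle of C7, H7 and C5, with the hydrogen handed across while the carbon-carbon bond stretches. It reasoned that what is left at C7 would be a divalent carbon, made tolerable only by the lone pair of the neighbouring nitrogen. The forecaster thought that the formyl group would compete for that same lone pair and weaken the help. It reasoned that methane would be an unreactive leaving fragment, so the step should cost a great deal of energy overall. The forecaster judged a three-centre hydrogen transfer with a carbon-carbon scission to be intrinsically difficult, so it expected a barrier beyond the thermal range. From the energy cost the forecaster inferred that the transition state should look like the products. It expected C5-C7 to be strongly stretched there, and it expected H7 to be appreciably detached from C7. To the forecaster this meant a late transition state.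

Now we turn to the calculation and walk round the triangle. We begin with the bond from C7 to the hydrogen. The starting geometry has C7-H7 at 1.10 Å at the reactant end of the path. The optimised saddle point has C7-H7 at 1.24 Å at the transition state. The forecast of 1.35 Å for C7-H7 was 0.11 Å too long, which counts as a hit.

Next we look at the other side of the hydrogen. On that side we find C5-H7 at 1.35 Å, and in the released methane the calculation has C5-H7 at 1.10 Å at the product end of the path. Setting the two contacts of H7 side by side, C7-H7 at the transition state, 1.24 Å, is shorter than C5-H7, 1.35 Å.

Then the third edge of the triangle, the carbon-carbon bond. It starts with C5-C7 at 1.53 Å at the reactant end of the path. At the top of the path we read C5-C7 at 2.29 Å at the transition state. On this distance, the forecast of 2.15 Å for C5-C7 was 0.14 Å too short, which counts as a hit.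

What moves at the saddle point? The structure has a single imaginary frequency of 1079i cm-1. Within that mode, C5-H7 makes up 72% of the stretching of the three forming and breaking bonds in the imaginary mode, and C7-H7 makes up 27% of the stretching of the three forming and breaking bonds in the imaginary mode. For the remaining edge, C5-C7 makes up 2% of the stretching of the three forming and breaking bonds in the imaginary mode.

Now the height of the step. A word on conventions before we write any energy on the board: unless something else is named, an energy here is an electronic energy at ωB97M-V/def2-TZVP on geometries from B3LYP-D3(BJ)/def2-SVP in the gas phase, and a barrier is counted from the minimum at the reactant end of the path. We check the functional that supplied the geometry, which yields an 87.3 kcal/mol barrier in electronic energy above the minimum at the reactant end of the path at B3LYP-D3(BJ)/def2-SVP in the gas phase. A second functional on the same geometries puts down a 91.8 kcal/mol barrier in electronic energy above the minimum at the reactant end of the path at M06-2X/def2-TZVP//B3LYP-D3(BJ)/def2-SVP in the gas phase. The value we carry forward is a 90.9 kcal/mol barrier in electronic energy above the minimum at the reactant end of the path at ωB97M-V/def2-TZVP//B3LYP-D3(BJ)/def2-SVP in the gas phase. As for the height, the blind forecast of 85.0 kcal/mol for the barrier in electronic energy above the minimum at the reactant end of the path at ωB97M-V/def2-TZVP//B3LYP-D3(BJ)/def2-SVP in the gas phase was 5.9 kcal/mol too low.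

The other end of the path also belongs on the board. From reactant to the pair of products the calculation has a reaction energy of 71.5 kcal/mol in electronic energy between the minima at the two ends of the path at ωB97M-V/def2-TZVP//B3LYP-D3(BJ)/def2-SVP in the gas phase. Concerning the course of the path, the path has a single stage.

How far have the bonds come at the top? Here we need one more convention: by bond order is meant the Wiberg bond order in the IAO basis, by charge the IAO charge, at B3LYP-D3(BJ)/def2-SVP. The hydrogen's new partner shows a bond order of 0.38 for C5-H7 at the transition state. For the two bonds that are given up, the bond order of C7-H7 at the transition state, 0.56, and that of C5-C7, 0.52, are about the same. The bond outside the triangle, from C7 to the nitrogen, appears with a bond order of 1.25 for C7-N4 at the transition state. Expressed as progress, C5-H7 stands at 40% of its change in bond order, and C7-H7 stands at 40% of its change in bond order. For the carbon-carbon edge, C5-C7 stands at 50% of its change in bond order. Across the triangle, the three forming and breaking bonds have made 43% of their change in bond order on average. With regard to where the saddle point lies on the path, the blind forecast that the transition state would be late does not hold: the transition state is central.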